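`[CH:6]#[CH:8].CC(C)O[BH:4]OC(C)C`

Which bonds have to be made and which broken among C6, C8, B4 and H4? You can read them off the drawing: `[CH:6]#[CH:8].CC(C)O[BH:4]OC(C)C>>CC(C)O[B:4](OC(C)C)[CH:6]=[CH2:8]`. The step drawn here, read from left to right, is a hydroboration of an alkyne by a free monomeric borane, boron and hydrogen adding to one side over four centres. Take the left side, where you have two molecules. In the alkyne, C6 and C8 are joined by a triple bond, and each carbon bears one hydrogen and nothing else. Does it matter which carbon takes boron? In this drawing the two ends are alike. The borane has three groups on B4: H4 and two isopropoxy groups, each bound to boron through its oxygen. And the right side? There you have one molecule, a vinylboronic ester. Two bonds are new on the product side, and one is gone. C6-B4 forms. C8-H4 forms as well. B4-H4 breaks, and H4 passes from B4 to C8. C6-C8 drops to a double bond. What do you find at the reacting atoms in the product? B4 bears C6 and two oxygens. C6 bears B4, C8 and one hydrogen. C8 is a methylene end, with the former H4 as one of its two hydrogens. Both levels are run on one set of geometries, from B3LYP-D3(BJ)/def2-SVP; a reaction energy is the difference between the separate, relaxed molecules of the two sides; electronic energies in the gas phase are used throughout. This step's reaction energy reads -49.1 kcal/mol at B3LYP/def2-SVP and -53.5 kcal/mol at B3LYP-D3(BJ)/def2-SVP: the reaction energy shifts by -4.4 kcal/mol. Over 104 counted steps of this class, the shift has a median of -5.3 kcal/mol, eight of ten from -8.0 kcal/mol to -4.2 kcal/mol; this step, one of those counted, lies inside that span. For a further step in this class, its reaction energy at B3LYP/def2-SVP less 5.3 kcal/mol stands for the one at B3LYP-D3(BJ)/def2-SVP, give or take 2.7 kcal/mol, as far as that span reaches from the median; the margin is on the shift between the two levels alone, not on how accurate either level is. For this step the rule yields -49.1 kcal/mol less 5.3 kcal/mol, that is -54.4 kcal/mol; the calculation at B3LYP-D3(BJ)/def2-SVP has -53.5 kcal/mol, a gap of 0.9 kcal/mol, inside the margin.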